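Let us start with what the forecaster could see and what it could not. It saw the two drawn molecules, the product, the list of bonds that change, and the question. It saw no energy, no length and no bond order. On the board, partner A is `N#C[c:1]1[cH:6][cH:7]o[cH:8]1`, which bears C1, C6, C7 and C8, and partner B is `[CH2:4]=[CH:9]/C(N)=[O+]/[B-](Cl)(Cl)Cl`, which bears C4 and C9. Partner A is a five-membered ring with one oxygen, and its cyano group stands on C1. Partner B ends in a methylene carbon, C4, next to C9, and C9 carries the amide carbon whose oxygen is bound to the boron with its three chlorines. As drawn, C7-C4 forms and C8-C9 forms. In the ring of partner A, C6-C1 rises to a double bond, while C7-C6 drops to a single bond and C1-C8 drops to a single bond. In partner B, C4-C9 drops to a single bond. The reacting atoms form a ring of six atoms, and the arrangement we are asked about is the endo one, with partner B s-cis and the boron anti.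

Now the reasoning from the structures alone. The forecaster reasoned that the boron on the amide oxygen pulls electron density out of the carbonyl and, through conjugation, out of the alkene. It reasoned that C4 would therefore be the most electrophilic site of partner B. The forecaster thought that the cyano group on C1 drains the ring and should work against the normal polarity of the addition. It also expected the ring to be a reluctant partner, since it would have to give up its cyclic stabilisation. From these opposing effects the forecaster concluded that the barrier should lie above that of an ideally matched pair, yet that the boron should keep the step accessible. On the geometry, the forecaster argued that C7-C4 should be the more developed of the two new bonds at the saddle point, and that C8-C9 should trail because C9 carries the amide and would be the poorer electrophile. With one bond advanced, the other beginning and the ring partly disturbed, the forecaster judged that the saddle point would be neither early nor late along the path.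

We turn to the optimised saddle point, and we take the two new bonds one by one. On the methylene side the structure has C7-C4 measuring 1.80 Å at the transition state. For this bond, the forecast of 2.15 Å for C7-C4 came out 0.35 Å too long. On the side of the substituted carbon we find C8-C9 measuring 2.63 Å. The forecast of 2.55 Å for C8-C9 came out 0.08 Å too short, which counts as a hit.

How far has each bond come? A word on definitions before we answer: the bond orders are of Wiberg's kind, in the IAO basis and the charges are IAO charges, at B3LYP-D3(BJ)/def2-SVP. Counted that way, C7-C4 has covered 67% of the way to its product bond order at the transition state, and C8-C9 has covered 23% of the way to its product bond order. Between the two fragments, partner A has given up 0.28 e of charge at the transition state. Putting the two bonds on one scale, on average the two forming bonds stand at 45% of their change in bond order at the transition state. As to where the saddle point lies on the path, the blind forecast that the transition state would be central holds: this is a central transition state.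

What remains is the height of the climb. Our convention on the board: energies are given in electronic energy at ωB97M-V/def2-TZVP//B3LYP-D3(BJ)/def2-SVP in the gas phase, unless something else is named, and a barrier is counted from the separated molecules. For the way up from partner A and partner B the calculation gives a barrier of 17.1 kcal/mol in electronic energy above the separated molecules at ωB97M-V/def2-TZVP//B3LYP-D3(BJ)/def2-SVP in the gas phase. Against that number, the blind forecast of 14.0 kcal/mol for the barrier in electronic energy above the separated molecules at ωB97M-V/def2-TZVP//B3LYP-D3(BJ)/def2-SVP in the gas phase came out 3.1 kcal/mol too low.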